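In the reactant `C[C:6](N[C:3](=O)[NH2:5])=[C:2](C)C` the alkene carbon C6 carries one methyl group and the nitrogen of a urea unit, while its partner C2 carries two methyl groups. The urea carbonyl carbon C3 is bonded to that bridging nitrogen, to its oxygen and to the terminal amino nitrogen N5. In the product `C[C:6]1([C:2](C)(C)[NH2:5])N[C:3]1=O` the amino group stands on C2, and C3 is attached directly to C6. The bookkeeping can be read from the two drawings. C3-N5 breaks and releases the amino group from the carbonyl carbon. C2-N5 forms and places that group on the dimethyl-substituted carbon. C3-C6 forms, so C6, the bridging nitrogen and C3 make up a three-membered lactam ring in the product. C6-C2 drops to a single bond. The carbonyl group and the amino group thus add across the former double bond within one molecule, in one step. At the saddle point the reacting atoms C3, N5, C2 and C6 form a ring of four atoms. The saddle point and the minima on both sides of it were optimised at B3LYP-D3(BJ)/def2-SVP; every other level enters as a single point on those geometries. How high does a barrier stand when an amide-type bond is cut while a small ring closes? What does the product cost against the open urea? How does each number depend on the level that evaluates it? For what comes next, energies are given in electronic energy at B3LYP-D3(BJ)/def2-SVP in the gas phase, unless something else is named, and a barrier is counted from the minimum at the reactant end of the path. The calculation finds an 84.1 kcal/mol barrier in electronic energy above the minimum at the reactant end of the path at B3LYP-D3(BJ)/def2-SVP in the gas phase. The product end of the path is reached with a reaction energy in electronic energy between the minima at the two ends of the path at B3LYP-D3(BJ)/def2-SVP in the gas phase that comes to 45.2 kcal/mol. The next level to take up is M06-2X/def2-TZVP, which yields an 83.6 kcal/mol barrier in electronic energy above the minimum at the reactant end of the path at M06-2X/def2-TZVP//B3LYP-D3(BJ)/def2-SVP in the gas phase. For the shift, going from B3LYP-D3(BJ)/def2-SVP to M06-2X/def2-TZVP//B3LYP-D3(BJ)/def2-SVP, in electronic energy in the gas phase, moves the barrier, counted from the minimum at the reactant end of the path, by 0.5 kcal/mol, which counts as about the same. The same single points give a reaction energy in electronic energy between the minima at the two ends of the path at M06-2X/def2-TZVP//B3LYP-D3(BJ)/def2-SVP in the gas phase that comes to 40.9 kcal/mol. The remaining level is ωB97M-V/def2-TZVP, and here the computed result is an 82.3 kcal/mol barrier in electronic energy above the minimum at the reactant end of the path at ωB97M-V/def2-TZVP//B3LYP-D3(BJ)/def2-SVP in the gas phase. Against the level of the geometries, going from B3LYP-D3(BJ)/def2-SVP to ωB97M-V/def2-TZVP//B3LYP-D3(BJ)/def2-SVP, in electronic energy in the gas phase, lowers the barrier, counted from the minimum at the reactant end of the path, by 1.8 kcal/mol. For the two ends of the path these single points return a reaction energy in electronic energy between the minima at the two ends of the path at ωB97M-V/def2-TZVP//B3LYP-D3(BJ)/def2-SVP in the gas phase that comes to 40.5 kcal/mol.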